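Question: for the ring closure of `C[C:6](=[O:2])O/[C:5](N)=[CH:7]/O` to `C[C@@]12O[C@@H](O)[C@]1(N)O2`, how high is the barrier, and how does that number move when the same structures are evaluated at other levels of theory?

Two bonds have to be made: C6-C5 forms and C7-O2 forms. No bond of the drawn reactant is broken outright. With the labels in place the step is `C[C:6](O/[C:5](N)=[CH:7]/O)=[O:2]>>C[C@:6]12O[C@@:5]1(N)[C@H:7](O)[O:2]2`. In the reactant, C6 is the carbonyl carbon of the acetate group and O2 is its carbonyl oxygen. C5 is the alkene carbon that carries the amino group and the ester oxygen, and C7 is the other alkene carbon, which carries the hydroxyl group. C5-C7 drops to a single bond, and C6-O2 drops to a single bond as well. The ester oxygen already links C6 to C5, so the new C6-C5 bond closes a three-membered ring, and the new C7-O2 bond closes a four-membered ring that shares the C6-C5 edge with it. At the saddle point the reacting atoms C6, C5, C7 and O2 form a ring of four atoms.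

The saddle point and the minima on both sides of it were optimised at B3LYP-D3(BJ)/def2-SVP, and every other level enters as a single point on those structures. What does the climb cost at the level of the geometries? What does it cost once the dispersion term is left out, and once both functional and basis set are exchanged?

One convention before any energy: what follows is electronic energy at B3LYP-D3(BJ)/def2-SVP in the gas phase wherever nothing else is named, with each barrier counted from the minimum at the reactant end of the path. For the closure the calculation gives a 71.4 kcal/mol barrier in electronic energy above the minimum at the reactant end of the path at B3LYP-D3(BJ)/def2-SVP in the gas phase. The product side of the same path is described by a reaction energy in electronic energy between the minima at the two ends of the path at B3LYP-D3(BJ)/def2-SVP in the gas phase that comes to 38.9 kcal/mol.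

Next comes the level of the same name minus its dispersion term, where the calculation gives a 72.2 kcal/mol barrier in electronic energy above the minimum at the reactant end of the path at B3LYP/def2-SVP//B3LYP-D3(BJ)/def2-SVP in the gas phase. As for the size of that change, at B3LYP-D3(BJ)/def2-SVP, in electronic energy, the D3(BJ) dispersion term moves the barrier, counted from the minimum at the reactant end of the path, by 0.8 kcal/mol, which counts as about the same. The calculation also gives a reaction energy in electronic energy between the minima at the two ends of the path at B3LYP/def2-SVP//B3LYP-D3(BJ)/def2-SVP in the gas phase that comes to 39.0 kcal/mol.

The remaining level is M06-2X/def2-TZVP, and here the calculation gives a 71.4 kcal/mol barrier in electronic energy above the minimum at the reactant end of the path at M06-2X/def2-TZVP//B3LYP-D3(BJ)/def2-SVP in the gas phase. For the two ends of the path it gives a reaction energy in electronic energy between the minima at the two ends of the path at M06-2X/def2-TZVP//B3LYP-D3(BJ)/def2-SVP in the gas phase that comes to 34.0 kcal/mol. Set against the geometry's own level, in electronic energy in the gas phase, the change from B3LYP-D3(BJ)/def2-SVP to M06-2X/def2-TZVP//B3LYP-D3(BJ)/def2-SVP moves the barrier, counted from the minimum at the reactant end of the path, by 0.1 kcal/mol, which counts as about the same.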